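In `Fc1ccccc1[C:3]#[N+:8][S-:6]` an aryl ring with fluorine on the position next to its point of attachment is bonded to C3. C3 is triply bonded to N8, which bears the formal positive charge, and N8 is joined to S6, which bears the formal negative charge and carries no further group. In `c1coc([C:1]#[CH:5])c1` a furan ring, attached through the carbon next to its oxygen, stands on C1, and C1 is triply bonded to C5, which carries one hydrogen. The reaction as drawn is `Fc1ccccc1[C:3]#[N+:8][S-:6].c1coc([C:1]#[CH:5])c1>>Fc1ccccc1-[c:3]1[n:8][s:6][c:1](-c2ccco2)[cH:5]1`. The step drawn here, read from left to right, is a 1,3-dipolar cycloaddition of a nitrile sulfide to an alkyne. Two bonds form, C3-C5 and S6-C1. The product holds a five-membered ring of C3, N8, S6, C1 and C5, with the fluorinated aryl ring on C3, the furan ring on C1 and the hydrogen still on C5.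

How high is the barrier to this step, and what value does each further level assign to the same saddle point? The saddle point and the minima on both sides were optimised at B3LYP-D3(BJ)/def2-SVP, and each further level is a single point on those structures. The level is B3LYP-D3(BJ)/def2-SVP in the gas phase and the energies are given in electronic energy, unless something else is named; a barrier is counted from the separated molecules. At the geometry's own level, the step faces a 6.3 kcal/mol barrier in electronic energy above the separated molecules at B3LYP-D3(BJ)/def2-SVP in the gas phase. The next level keeps the basis set and takes another functional. A single point there yields a 10.4 kcal/mol barrier in electronic energy above the separated molecules at ωB97X-D/def2-SVP//B3LYP-D3(BJ)/def2-SVP in the gas phase. The last level keeps that new functional and takes another basis set. Its single point yields a 13.0 kcal/mol barrier in electronic energy above the separated molecules at ωB97X-D/def2-TZVP//B3LYP-D3(BJ)/def2-SVP in the gas phase.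

Now the reaction energies, taken in the same order of levels. The step starts from the geometry's own level with a -83.3 kcal/mol reaction energy in electronic energy between the separate, relaxed molecules of the two sides at B3LYP-D3(BJ)/def2-SVP in the gas phase. The single point with the second functional yields a -89.4 kcal/mol reaction energy in electronic energy between the separate, relaxed molecules of the two sides at ωB97X-D/def2-SVP//B3LYP-D3(BJ)/def2-SVP in the gas phase. The single point with the second basis set yields a -86.5 kcal/mol reaction energy in electronic energy between the separate, relaxed molecules of the two sides at ωB97X-D/def2-TZVP//B3LYP-D3(BJ)/def2-SVP in the gas phase.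

What separates each barrier from the one at the geometry's own level? The two shifts are taken in the same order. For the second functional, going from B3LYP-D3(BJ)/def2-SVP to ωB97X-D/def2-SVP//B3LYP-D3(BJ)/def2-SVP, in electronic energy in the gas phase, raises the barrier, counted from the separated molecules, by 4.0 kcal/mol. With the second basis set added, going from B3LYP-D3(BJ)/def2-SVP to ωB97X-D/def2-TZVP//B3LYP-D3(BJ)/def2-SVP, in electronic energy in the gas phase, raises the barrier, counted from the separated molecules, by 6.6 kcal/mol.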